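`C/[N:8]=[N+:3](\C)[N-:2]C(=O)C(F)F.C[C:4]#[CH:1]>>C[N:8]1[N:3](C)[N:2](C(=O)C(F)F)[CH:1]=[C:4]1C`

`C/[N:8]=[N+:3](\C)[N-:2]C(=O)C(F)F.Cl[C:4]#[CH:1]>>C[N:8]1[N:3](C)[N:2](C(=O)C(F)F)[CH:1]=[C:4]1Cl`

One class holds both reactions shown: taken from left to right as drawn, either one is a 1,3-dipolar cycloaddition of an azimine to an alkyne.

The methyl member and the chloro member share one azimine on the left-hand side: a chain of three nitrogen atoms, N8, N3 and N2, with a methyl group on N8, a methyl group on N3 and a difluoroacetyl group on N2. N8 and N3 are joined by a double bond; N3 carries a positive formal charge and N2 a negative one. Beside the azimine stands a terminal alkyne, whose triple bond joins C4 to C1, with a hydrogen on C1. The right-hand side of each reaction holds one neutral molecule with a five-membered ring of N8, N3, N2, C1 and C4. The new bonds are N8-C4 and N2-C1. N8-N3 drops to a single bond, C4-C1 is a double bond in the ring, and the two formal charges are gone. No pair of bonded atoms comes apart. The one changed group stands on C4: the methyl member has a methyl group there, the chloro member a chlorine atom. On the left-hand side this group sits on an alkyne carbon, on the right-hand side on a ring carbon bonded to N8 and C1; on each side, that carbon is an atom whose bonds change.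

Lower means further towards the negative; at 1.0 kcal/mol or less apart, two reaction energies are too close to call; at neither level is a structure relaxed again: reactants and products stand as optimised at B3LYP-D3(BJ)/def2-SVP; only the level changes; the reaction energies stay electronic and in the gas phase; one definition serves both members: right-hand side less left-hand side, taken between the separate, relaxed molecules of the two sides. For the reaction energy at B3LYP-D3(BJ)/def2-SVP the calculation returns -62.0 kcal/mol for the methyl member and -69.5 kcal/mol for the chloro member: a difference of 7.5 kcal/mol, and the chloro member lies lower. Taken at ωB97M-V/def2-TZVP, the reaction energy is -59.0 kcal/mol in the methyl member's case and -66.4 kcal/mol in the chloro member's, so that the chloro member lies 7.4 kcal/mol lower. The difference, the chloro member's reaction energy less the methyl member's, is what a formal exchange would cost or give: the chloro member's reaction forwards together with the methyl member's backwards. The methyl member's reaction energy shifts by +3.0 kcal/mol between B3LYP-D3(BJ)/def2-SVP and ωB97M-V/def2-TZVP; the chloro member's shifts by +3.1 kcal/mol; with its sign, the difference is -7.5 kcal/mol before and -7.4 kcal/mol after the change, 0.1 kcal/mol apart. For 570 pairs from 377 reactions of the class, one reaction energy shifts by 1.6 kcal/mol and a pair's difference by 1.1 kcal/mol (median sizes); in eight pairs out of ten the difference changes by 2.0 kcal/mol at most; of 447 pairs with a lower member at B3LYP-D3(BJ)/def2-SVP, that member is still the lower at ωB97M-V/def2-TZVP in 417, the other one in 1, and the call is too close in 29; this pair is part of that count. Given a further pair from this class, no correction is applied: the difference at B3LYP-D3(BJ)/def2-SVP is taken over at ωB97M-V/def2-TZVP, and eight times out of ten that misses by 2.0 kcal/mol or less; the lower member stays the lower in 417 of 447 pairs that can be ranked; for a single reaction energy the median shift is 1.6 kcal/mol, above the difference's 1.1 kcal/mol yet under two times that; what is measured is the change of level, not the error of either level. Carried over unchanged, this pair's difference would be off by 0.1 kcal/mol, within the 2.0 kcal/mol allowed; the ranking is the same both times: the chloro member lies lower at B3LYP-D3(BJ)/def2-SVP and at ωB97M-V/def2-TZVP.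

How often such an estimate holds was counted on some computed cases of the class; for further cases it may hold less often.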